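What could the forecaster see, and what could it not? It saw the structures and the bonds that change, and it saw no number from the calculation. The step as drawn: `C1(SCCCS1)CCC#CC[N:5](Cc1cccc2ccccc21)C.c1(ccc([CH2:8][Br:7])cc1)F>>C[N@@+:5](CC#CCCC1SCCCS1)(Cc1cccc2ccccc12)[CH2:8]c1ccc(F)cc1.[Br-:7]`. As drawn, the step is a displacement of halide from an alkyl halide by a tertiary amine.

On the left stand two neutral molecules, the substrate and the fluorobenzyl bromide. N5 carries a methyl group, a naphthylmethyl group and a chain with a triple bond and a six-membered dithiane ring. C8 carries the fluorophenyl ring and Br7. On the right stand an ammonium cation and a bromide anion. N5-C8 forms and C8-Br7 breaks.

What has to be known here? Two things: the height of the barrier and the lengths of the two changing bonds at the saddle point. The forecaster reasoned that bromide should leave readily and that the benzylic carbon C8 would help. It expected the fluorophenyl ring to support the cationic character at C8. It judged the fluorine and the dithiane to matter little. The three groups on N5 should count against the attack. It expected the naphthalene and benzyl rings to attract each other at the saddle point, and it expected Coulomb attraction in the ion pair to help as well. The forecaster assumed that binding two molecules into one would add a cost in entropy. The forecaster concluded with a single figure for the free-energy barrier. For the lengths, the forecaster reasoned that nothing around the molecules would stabilise the separating charges, so C8-Br7 should be stretched beyond its normal length. It expected N5-C8 to be advanced but loose at this benzylic centre.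

What is the barrier? Barriers start from the separated molecules, as gas-phase free energy (low modes after Grimme, 298 K, 1 atm), save where noted. The origin of the structures and energies is the neural network potential OrbMol v2. The calculation finds a 33.4 kcal/mol barrier; the blind guess of 28.0 kcal/mol for the barrier lies 5.4 kcal/mol under the calculated value. One initial conformer stands behind the barrier.

What has to be known next is how much bonding each changing bond carries. GFN2-xTB provided the Wiberg bond orders and the charges. The computed structure has N5-C8 with a bond order of 0.34 at the transition state and C8-Br7 with a bond order of 0.45.

Against what should a length be read? For the forming bond, the optimised structures show N5-C8 at 1.53 Å at the path's product end and N5-C8 at 2.02 Å at the transition state. The forecast of 2.05 Å for N5-C8 is 0.03 Å longer than the calculated value. The breaking bond needs the same two-sided reading, and here the calculation gives C8-Br7 of length 1.96 Å at the start of the path and C8-Br7 at 2.57 Å at the saddle. For that length, the forecast of 2.55 Å for C8-Br7 is 0.02 Å shorter than the calculated value. The potential approximates ωB97M-V with def2-TZVPD.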